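What does this ylide do, which bonds change between which atoms, and what does each reacting atom carry?

Let us read the groups on the reacting atoms from the step as drawn: `COc1ccccc1[C-:5]([CH:4]=[CH2:8])[N+:3](C)=[CH2:1]>>COc1ccccc1[C:5]1=[CH:4][CH2:8][CH2:1][N:3]1C`. The step drawn here, read from left to right, is a 1,5-electrocyclisation of a C-vinyl azomethine ylide.

On the left, C5 carries the formal negative charge. It has three neighbours: N3, the vinyl carbon C4, and a phenyl ring that bears a methoxy group on the ring carbon next to the point of attachment. N3 carries the formal positive charge and has three substituents: C5, a methyl group, and C1, to which it is joined by a double bond. C1 is a methylene end with two hydrogens. The vinyl group is C4, with one hydrogen, doubly bonded to C8, a second methylene end. The atoms C1, N3, C5, C4 and C8 make a chain of five, and both its ends are unsubstituted methylene carbons. The methyl group and the aryl ring stand on interior atoms of that chain, at N3 and C5, and the methoxy group lies on the aryl ring, outside the chain.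

Now the changes. One bond forms, C1-C8, between those two methylene ends. N3-C1 drops to a single bond, and C4-C8 drops to a single bond. C5-C4 rises to a double bond. The product `COc1ccccc1[C:5]1=[CH:4][CH2:8][CH2:1][N:3]1C` is a neutral five-membered ring of N3, C1, C8, C4 and C5, with its one double bond between C5 and C4; C5 bears the aryl ring, N3 the methyl group, C4 one hydrogen, and C1 and C8 two hydrogens each.

Geometries from B3LYP-D3(BJ)/def2-SVP; on them electronic energies in the gas phase, barriers from the reactant at its lowest located minimum. From B3LYP-D3(BJ)/def2-SVP to B3LYP-D3(BJ)/def2-TZVP this step's barrier goes from 12.0 kcal/mol to 12.3 kcal/mol: by +0.3 kcal/mol. Among the 49 steps of its class computed alike the median move is +0.5 kcal/mol; between +0.3 kcal/mol and +1.0 kcal/mol lie eight of ten: this step lies at the lower edge of that span. Between B3LYP-D3(BJ)/def2-SVP and B3LYP-D3(BJ)/def2-TZVP the class's median move is small, +0.5 kcal/mol: on a next step of this class computed alike it is the allowance that counts: 0.5 kcal/mol around the barrier at B3LYP-D3(BJ)/def2-SVP with the median added, as in eight of ten or more of these steps. For this step the sum is 12.5 kcal/mol and the barrier at B3LYP-D3(BJ)/def2-TZVP 12.3 kcal/mol: 0.2 kcal/mol apart, within the allowance; with nothing added the two barriers lie 0.3 kcal/mol apart; this step is one of the 49 steps counted.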